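A: When someone quotes the barrier of this step, which number do they actually mean?

B: Let us begin with the bonds: in `CC[O-:6].C[N+:3](C)(C)[CH3:2]>>CC[O:6][CH3:2].C[N:3](C)C`, O6-C2 forms and C2-N3 breaks. The step drawn here, read from left to right, is a bimolecular nucleophilic substitution at an onium salt by an anion. Read the structures first. O6 carries the negative charge and an ethyl group. N3 carries the positive charge and four methyl groups, and C2 is the carbon of one of them. Both products are neutral.

So what is open? How high is the barrier for this one saddle point? Does its height depend on the kind of energy we count? Does it depend on the standard state, or on the treatment of low modes? And what do other levels give on the same geometries?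

We need a convention before any number: the level is ωB97M-V/def2-TZVP//B3LYP-D3(BJ)/ma-def2-SVP (with p functions on hydrogen) in a conductor-like polarizable continuum model of acetonitrile, the energies are given in electronic energy and a barrier is counted from the separated molecules, unless something else is named; the geometries were optimised in that medium too. For this saddle point, the calculation gives a barrier of 13.5 kcal/mol at ωB97M-V/def2-TZVP//B3LYP-D3(BJ)/ma-def2-SVP (with p functions on hydrogen) in a conductor-like polarizable continuum model of acetonitrile, in electronic energy, above the separated molecules.

That is the bare electronic energy, and we can now walk from it through the other kinds of energy, one at a time. Zero-point energy is the energy of vibration that a molecule retains even at absolute zero. With that term included, the value is a barrier of 12.7 kcal/mol at ωB97M-V/def2-TZVP//B3LYP-D3(BJ)/ma-def2-SVP (with p functions on hydrogen) in a conductor-like polarizable continuum model of acetonitrile, in electronic energy with zero-point energy, above the separated molecules. Enthalpy comes next, with a barrier of 13.0 kcal/mol at ωB97M-V/def2-TZVP//B3LYP-D3(BJ)/ma-def2-SVP (with p functions on hydrogen) in a conductor-like polarizable continuum model of acetonitrile, in enthalpy, above the separated molecules. The step to free energy brings a barrier of 21.1 kcal/mol at ωB97M-V/def2-TZVP//B3LYP-D3(BJ)/ma-def2-SVP (with p functions on hydrogen) in a conductor-like polarizable continuum model of acetonitrile, in free energy (harmonic, 1 atm), above the separated molecules. Treating the low modes after Grimme, the calculation arrives at a barrier of 22.1 kcal/mol at ωB97M-V/def2-TZVP//B3LYP-D3(BJ)/ma-def2-SVP (with p functions on hydrogen) in a conductor-like polarizable continuum model of acetonitrile, in free energy (low modes after Grimme, 1 atm), above the separated molecules. The standard state is the remaining choice, and the harmonic treatment there gives a barrier of 19.2 kcal/mol at ωB97M-V/def2-TZVP//B3LYP-D3(BJ)/ma-def2-SVP (with p functions on hydrogen) in a conductor-like polarizable continuum model of acetonitrile, in free energy (harmonic, 1 M), above the separated molecules. With the low modes after Grimme in that same standard state, the figure is a barrier of 20.3 kcal/mol at ωB97M-V/def2-TZVP//B3LYP-D3(BJ)/ma-def2-SVP (with p functions on hydrogen) in a conductor-like polarizable continuum model of acetonitrile, in free energy (low modes after Grimme, 1 M), above the separated molecules.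

Now keep the structures in place and change only the level, going back to electronic energy. On the geometries optimised at B3LYP-D3(BJ)/ma-def2-SVP (with p functions on hydrogen), the saddle point's and those of the minima on both sides, the barrier in electronic energy above the separated molecules in a conductor-like polarizable continuum model of acetonitrile comes to 14.1 kcal/mol at B3LYP-D3(BJ)/ma-def2-SVP (with p functions on hydrogen), 14.8 kcal/mol at M06-2X/def2-TZVP, 14.9 kcal/mol at ωB97X-D/def2-TZVP and 13.5 kcal/mol at ωB97M-V/def2-TZVP.

Where does the step lead? It delivers `CCOC` and `CN(C)C`. The path closes with a reaction energy of -16.6 kcal/mol at B3LYP-D3(BJ)/ma-def2-SVP (with p functions on hydrogen) in a conductor-like polarizable continuum model of acetonitrile, in electronic energy, between the minima at the two ends of the path. The step shows a reaction energy of -18.3 kcal/mol at ωB97M-V/def2-TZVP//B3LYP-D3(BJ)/ma-def2-SVP (with p functions on hydrogen) in a conductor-like polarizable continuum model of acetonitrile, in electronic energy, between the minima at the two ends of the path.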